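What bonds change in `O=C(C(F)(F)F)[C:5]#[N+:3][S-:9].C[CH:2]=[O:4]>>C[C@H:2]1[C:5](C(=O)C(F)(F)F)=[N:3][S:9][O:4]1`, and what barrier does the calculation find for that step?

Two bonds have to form here, C5-C2 and S9-O4, and each joins one reactant to the other. As drawn, from left to right, this step is a 1,3-dipolar cycloaddition of a nitrile sulfide to a carbonyl group. This way round is one of two ways in which these two partners could add; calculation alone does not settle which way such partners take in an experiment. The nitrile sulfide is `O=C([C:5]#[N+:3][S-:9])C(F)(F)F`. Its C5 is triply bonded to N3, N3 carries a formal positive charge, and S9, bound to N3, carries a formal negative charge. On its other side C5 holds a trifluoroacetyl group, a ketone carbonyl whose carbon bears the trifluoromethyl group. The other partner is `C[CH:2]=[O:4]`, acetaldehyde, in which C2 is double-bonded to O4 and holds a methyl group and one hydrogen. In the product `C[C@@H:2]1[O:4][S:9][N:3]=[C:5]1C(=O)C(F)(F)F`, the new bonds close a five-membered ring of C2, C5, N3, S9 and O4. C2-O4 drops to a single bond, and C5-N3, drawn triple in the reactant, is drawn double in the ring. Both formal charges are gone from the drawing. C2 has become a stereocentre, drawn with one configuration.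

Each barrier stands above the separated molecules; a solvent model enters by single points alone, on the geometries optimised in the gas phase; the barriers told here are electronic energies, all at B3LYP-D3(BJ)/def2-SVP. In the gas phase this step's barrier is 11.2 kcal/mol; in a conductor-like polarizable continuum model of acetonitrile it is 13.1 kcal/mol: a change of +1.9 kcal/mol. Across the 49 steps counted in this class, the shifts centre on a median of +3.8 kcal/mol, with eight of ten inside +2.1 kcal/mol to +5.4 kcal/mol; this step is not one of the counted; it lies below that span; like most steps that carry a note of their own, this step was left out of the count. As for a further step of this class, the barrier in the gas phase plus 3.8 kcal/mol serves as the estimate of the one in the conductor-like model of acetonitrile; the margin that goes with the estimate is 1.7 kcal/mol, the farthest that the span runs from its median; no error of a continuum model is in that margin, only the spread of the shift. On the present step 11.2 kcal/mol plus 3.8 kcal/mol comes out at 15.0 kcal/mol; the calculation in the conductor-like model of acetonitrile gives 13.1 kcal/mol; the two lie 1.9 kcal/mol apart, outside the margin; the barrier in the gas phase, left as it is, lies just as far from the value computed in the conductor-like model of acetonitrile, 1.9 kcal/mol.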